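Study notes on one step, as drawn: `n1c([c:1](nc2ccccc21)[O-:2])N1CCNCC1.c1([CH2:8][Br:7])ccc(cc1)F>>Fc1ccc(cc1)[CH2:8][O:2][c:1]1nc2c(cccc2)nc1N1CCNCC1.[Br-:7]`

The forecaster pictured O2 attacking C8 from the back with bromide leaving. It assumed that the two partners would first bind strongly to each other. The forecaster reasoned that the charge on O2 would be shared with the neighbouring ring nitrogen and the fused ring system, and that this would make a softer, weaker nucleophile. The forecaster thought the piperazine ring on the next carbon should give some push back. Bromide should be an excellent leaving group, and the ring beside C8 should help the attack. The para fluorine should have little net effect. The forecaster judged that the well-bound pair and the spread-out charge should nudge its barrier guess slightly up. It expected the step to release energy clearly, since a strong carbon-oxygen bond would form and free bromide would appear. It reasoned that the transition state should therefore be fairly early. So C8-Br7 was expected to be stretched only moderately, and O2-C8 should be long, well beyond a normal ether bond.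

The drawing shows a halide displacement at carbon by an aryloxide. Reading the drawing, O2-C8 forms and C8-Br7 breaks. The substrate bears the formal negative charge on O2, and the fluorobenzyl bromide is neutral.

The neural network potential OrbMol v2 provided both geometries and energies. The zero is the complex of the two partners, with gas-phase electronic energy, unless said otherwise.

How high is the climb? The computation finds a barrier of 15.1 kcal/mol. The blind forecast of 11.0 kcal/mol for the barrier lies 4.1 kcal/mol under the calculated value. The barrier belongs to a single initial conformer.

Now the saddle point itself, and how far the bonds have come there. GFN2-xTB provided charges and Wiberg bond orders. This structure has a bond order of 0.31 for O2-C8 at the saddle beside a bond order of 0.46 for C8-Br7. Next to these stands a bond order of 1.36 for O2-C1.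

On to the lengths, with the breaking bond first. The reactants have a C8-Br7 length of 1.98 Å at the path's reactant end. The computed saddle point has C8-Br7 measuring 2.49 Å at the saddle. The forecast of 2.33 Å for C8-Br7 is 0.16 Å shorter than the calculated value.

Then the forming bond, where the product gives the reference: the computed structure has O2-C8 measuring 1.44 Å at the product end. The saddle point has O2-C8 of length 2.04 Å at the saddle. The guess of 2.02 Å for O2-C8 is 0.02 Å shorter than the calculated value. The potential was fitted to ωB97M-V with def2-TZVPD.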